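B: Take `CC[S@@:1](=O)[O:9][CH2:6][C:7]#[C:3]c1ccccc1OC>>CC[S:1](=O)(=[O:9])[C:3](c1ccccc1OC)=[C:7]=[CH2:6]`: what does it cost to join S1 to C3 and part C6 from O9?

A: As drawn, from left to right, this step is a [2,3] rearrangement of a propargyl sulfinate to an allenyl sulfone.

B: Read me the drawing. What changes, and what sits on the reacting atoms?

A: C3-S1 forms and C6-O9 breaks. C7-C6 and O9-S1 each rise to a double bond, and C3-C7 drops from a triple to a double bond. S1 carries an ethyl group and a second oxygen, C3 carries a benzene ring with an ortho methoxy group, and C6 is a methylene end.

B: So S1 has to reach along the chain to C3. What ring do the reacting atoms make?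

A: S1, O9, C6, C7 and C3 form a ring of five atoms at the transition state.

B: How long are the two bonds there, and what are they at the ends of the path?

A: The optimised structure has C3-S1 at 2.31 Å and C6-O9 at 1.90 Å at the transition state. Beside these stand a C6-O9 distance of 1.43 Å at the reactant end of the path and a C3-S1 distance of 1.82 Å at the product end of the path.

B: Now the bond orders: the bond orders are of Wiberg's kind, in the IAO basis and the charges are IAO charges, at B3LYP-D3(BJ)/def2-SVP. How far has each bond come?

A: C3-S1 has made 43% of its change in bond order at the transition state, and C6-O9 has made 51% of its change in bond order. The calculation also gives a synchronicity of 0.91 at the transition state.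

B: What of the bonds along the chain and at sulfur?

A: The chain carries a bond order of 1.41 for C7-C6 at the transition state and a bond order of 2.23 for C3-C7, and the sulfur end carries a bond order of 0.97 for O9-S1.

B: Which way does charge shift around S1 and O9?

A: O9 has -0.57 e on O9 at the reactant end of the path and -0.72 e on O9 at the transition state. S1 has 1.22 e on S1 at the reactant end of the path and 1.49 e on S1 at the transition state.

B: Where does the saddle point lie, and what shape has the path?

A: The transition state is central, and the path runs in one stage.

B: How high is the climb, then?

A: Unless the sentence names something else, read every energy as electronic energy at ωB97M-V/def2-TZVP on geometries from B3LYP-D3(BJ)/def2-SVP in the gas phase and every barrier as measured from the minimum at the reactant end of the path. The calculation gives a barrier of 32.0 kcal/mol above the minimum at the reactant end of the path, in electronic energy at ωB97M-V/def2-TZVP//B3LYP-D3(BJ)/def2-SVP in the gas phase.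

B: And where does the step end?

A: It ends with a reaction energy that comes to -12.6 kcal/mol between the minima at the two ends of the path, in electronic energy at ωB97M-V/def2-TZVP//B3LYP-D3(BJ)/def2-SVP in the gas phase.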